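Bonds to make in `Clc1ccc([N:9]=[N+:1]=[N-:4])cc1.O=C1OC(=O)[CH:3]=[CH:2]1>>O=C1OC(=O)[C@H:3]2[N:4]=[N:1][N:9](c3ccc(Cl)cc3)[C@@H:2]12`: N9-C2 and N4-C3. No bond breaks outright in the drawing. C2-C3 drops to a single bond, and N9-N1 drops to a single bond. N4-N1 is drawn double on both sides.

Reading the structures atom by atom: N9 is the azide nitrogen that carries the chlorophenyl ring. N1 is the middle nitrogen, with the formal plus charge, and N4 is the terminal nitrogen, with the formal minus charge. C2 and C3 are the two doubly bonded CH carbons of the five-membered ring, each joined to a carbonyl carbon, and that ring also holds the ring oxygen. In the product both formal charges are gone, and a new five-membered ring runs through N9, N1, N4, C3 and C2. It shares C2-C3 with the old ring.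

The step drawn here, read from left to right, is a 1,3-dipolar cycloaddition of an azide to an alkene.

The saddle point and the minima on both sides were optimised at B3LYP-D3(BJ)/def2-SVP. Every other level below is a single point on those structures. Open questions for later me: how high is the saddle point above the separated molecules, how far does that number differ from level to level, and what happens to the reaction energy across the same levels?

One convention for everything below: unless something else is named, barriers are counted from the separated molecules and given in electronic energy, in the gas phase, at B3LYP-D3(BJ)/def2-SVP.

Shifts go down here before any barrier, to keep the step from level to level in view on its own. The order comes from the names: first the two levels on the same basis set, then the level with another basis set.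

With B3LYP-D3(BJ)/def2-SVP as the reference, B3LYP/def2-SVP//B3LYP-D3(BJ)/def2-SVP gives a barrier, counted from the separated molecules, that is 8.4 kcal/mol higher, in electronic energy in the gas phase.

Now the change of functional name on the same basis set.

With B3LYP-D3(BJ)/def2-SVP as the reference, PBE0-D3(BJ)/def2-SVP//B3LYP-D3(BJ)/def2-SVP moves the barrier, counted from the separated molecules, by no more than 0.7 kcal/mol, in electronic energy in the gas phase: the two values count as about the same.

Now the change of both names.

With B3LYP-D3(BJ)/def2-SVP as the reference, M06-2X/6-311+G(d,p)//B3LYP-D3(BJ)/def2-SVP gives a barrier, counted from the separated molecules, that is 4.8 kcal/mol higher, in electronic energy in the gas phase.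

Next, the barriers themselves, in the same order, with the reference in front. For the reference, the calculation has a barrier of 10.4 kcal/mol above the separated molecules, in electronic energy at B3LYP-D3(BJ)/def2-SVP in the gas phase. Next comes a barrier of 18.8 kcal/mol above the separated molecules, in electronic energy at B3LYP/def2-SVP//B3LYP-D3(BJ)/def2-SVP in the gas phase. Then comes a barrier of 9.7 kcal/mol above the separated molecules, in electronic energy at PBE0-D3(BJ)/def2-SVP//B3LYP-D3(BJ)/def2-SVP in the gas phase. The list closes with a barrier of 15.2 kcal/mol above the separated molecules, in electronic energy at M06-2X/6-311+G(d,p)//B3LYP-D3(BJ)/def2-SVP in the gas phase.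

That leaves the two ends of the path, the separated reactants and the product, with the levels again in the same order. For the reference, the computed value is a reaction energy that comes to -22.2 kcal/mol between the separate, relaxed molecules of the two sides, in electronic energy at B3LYP-D3(BJ)/def2-SVP in the gas phase. Next comes a reaction energy that comes to -14.6 kcal/mol between the separate, relaxed molecules of the two sides, in electronic energy at B3LYP/def2-SVP//B3LYP-D3(BJ)/def2-SVP in the gas phase. Then comes a reaction energy that comes to -29.6 kcal/mol between the separate, relaxed molecules of the two sides, in electronic energy at PBE0-D3(BJ)/def2-SVP//B3LYP-D3(BJ)/def2-SVP in the gas phase. The list closes with a reaction energy that comes to -24.2 kcal/mol between the separate, relaxed molecules of the two sides, in electronic energy at M06-2X/6-311+G(d,p)//B3LYP-D3(BJ)/def2-SVP in the gas phase.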